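`c1coc(/[CH:6]=[CH:1]/[CH:9]=[CH2:2])c1.O=C[CH:8]=[CH2:5]`

Before any barrier is trusted, what has to happen to the bonds? Two new bonds are needed: C2-C8 forms and C6-C5 forms. They join the diene `[CH2:2]=[CH:9]/[CH:1]=[CH:6]/c1ccco1` to the aldehyde `[CH2:5]=[CH:8]C=O` and give `O=C[C@@H:8]1[CH2:2][CH:9]=[CH:1][C@@H:6](c2ccco2)[CH2:5]1`. Inside the diene, C2-C9 drops to a single bond and C1-C6 drops to a single bond, while C9-C1 rises to a double bond. In the aldehyde partner, C8-C5 drops to a single bond. The furan ring stays on C6 and the aldehyde group stays on C8, as the labelled reaction shows: `c1coc(/[CH:6]=[CH:1]/[CH:9]=[CH2:2])c1.O=C[CH:8]=[CH2:5]>>O=C[C@@H:8]1[CH2:2][CH:9]=[CH:1][C@@H:6](c2ccco2)[CH2:5]1`.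

What does the arrangement at the top of the path look like? At the saddle point the reacting atoms form a ring of six atoms, the diene is s-cis, and the approach is exo.

A sceptic asks next what a barrier means here at all. From which starting point is it counted, in which kind of energy, and with which method was the geometry found? For what comes below, the level is B3LYP-D3(BJ)/def2-SVP in the gas phase and the energies are given in electronic energy, unless something else is named; a barrier is counted from the separated molecules. Every other level named below is a single point on the structures optimised in that way.

How high is the climb at the geometry's own level? The optimised structures yield a barrier of 12.7 kcal/mol in electronic energy above the separated molecules at B3LYP-D3(BJ)/def2-SVP in the gas phase.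

Is that one number all that has to be known? What do the other levels say of the same step? Keeping the method and changing the basis set, the calculation gives a barrier of 16.6 kcal/mol in electronic energy above the separated molecules at B3LYP-D3(BJ)/def2-TZVP//B3LYP-D3(BJ)/def2-SVP in the gas phase. The next level in the row returns a barrier of 15.8 kcal/mol in electronic energy above the separated molecules at M06-2X/6-311+G(d,p)//B3LYP-D3(BJ)/def2-SVP in the gas phase. The remaining one comes out with a barrier of 18.0 kcal/mol in electronic energy above the separated molecules at ωB97X-D/6-311+G(d,p)//B3LYP-D3(BJ)/def2-SVP in the gas phase.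

And what is released once both bonds are closed? The starting level finds a reaction energy in electronic energy between the separate, relaxed molecules of the two sides at B3LYP-D3(BJ)/def2-SVP in the gas phase that comes to -37.9 kcal/mol. With the other basis set there is a reaction energy in electronic energy between the separate, relaxed molecules of the two sides at B3LYP-D3(BJ)/def2-TZVP//B3LYP-D3(BJ)/def2-SVP in the gas phase that comes to -30.2 kcal/mol. Then comes a reaction energy in electronic energy between the separate, relaxed molecules of the two sides at M06-2X/6-311+G(d,p)//B3LYP-D3(BJ)/def2-SVP in the gas phase that comes to -41.5 kcal/mol. The row closes with a reaction energy in electronic energy between the separate, relaxed molecules of the two sides at ωB97X-D/6-311+G(d,p)//B3LYP-D3(BJ)/def2-SVP in the gas phase that comes to -42.7 kcal/mol.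

By how much, then, does each barrier differ from that of the geometry's own level? Taking the levels in the same order, in electronic energy in the gas phase, the change from B3LYP-D3(BJ)/def2-SVP to B3LYP-D3(BJ)/def2-TZVP//B3LYP-D3(BJ)/def2-SVP raises the barrier, counted from the separated molecules, by 3.9 kcal/mol. In electronic energy in the gas phase, the change from B3LYP-D3(BJ)/def2-SVP to M06-2X/6-311+G(d,p)//B3LYP-D3(BJ)/def2-SVP raises the barrier, counted from the separated molecules, by 3.1 kcal/mol. In electronic energy in the gas phase, the change from B3LYP-D3(BJ)/def2-SVP to ωB97X-D/6-311+G(d,p)//B3LYP-D3(BJ)/def2-SVP raises the barrier, counted from the separated molecules, by 5.3 kcal/mol.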